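Hydrogens alone sit on the two carbon ends of the small molecule, and an amino nitrogen with a methyl and a phenyl group sits on the cyano carbon: `[CH:8]#[N+:1][CH2-:6].CN(c1ccccc1)[C:4]#[N:7]>>CN(c1ccccc1)[C:4]1=[N:7][CH2:6][N:1]=[CH:8]1`. As drawn, from left to right, this step is a 1,3-dipolar cycloaddition of a nitrile ylide to a cyano group. The ylide, `[CH:8]#[N+:1][CH2-:6]`, is a chain of three heavy atoms. C8 bears one hydrogen and has a triple bond to N1, N1 carries the formal positive charge and links C8 to C6, and C6, a methylene end, carries the formal negative charge. The other molecule, `CN([C:4]#[N:7])c1ccccc1`, has a cyano group made of C4 and N7, joined by a triple bond, and neither atom bears hydrogen. Its amino nitrogen bears the methyl group and the phenyl ring. Two bonds form, each joining one end of the ylide to one end of the cyano group: C8-C4 forms at the cyano carbon, and C6-N7 forms at the cyano nitrogen. The product, `CN([C:4]1=[N:7][CH2:6][N:1]=[CH:8]1)c1ccccc1`, holds a new five-membered ring of C4, N7, C6, N1 and C8 and has no formal charges: C4 now bears C8 and has a double bond to N7, C6 links N7 and N1, and C8 has a double bond to N1. The two barriers told here count from the separated molecules; in this class two molecules meet at the saddle point; all at B3LYP-D3(BJ)/def2-SVP, geometries and harmonic frequencies too, as ideal gases at 298.15 K and 1 atm each. Zero-point energy, thermal enthalpy and entropy all change on the way up; the first two changes, and minus the temperature times the third, make the electronic barrier a free energy of activation. This step's barrier: 7.0 kcal/mol in electronic energy, 20.1 kcal/mol in free energy; the correction is +13.1 kcal/mol. By itself the entropy term is +12.4 kcal/mol: two molecules that moved freely are one unit at the saddle point, and that motion is now vibration. 34 steps of the class are counted: their median correction is +13.3 kcal/mol, and four of five run from +12.7 kcal/mol to +14.2 kcal/mol; this step's correction lies inside that range. A margin of 0.9 kcal/mol around the electronic barrier plus 13.3 kcal/mol took in at least four in five of these steps: keep it for a further step. This step's own sum, 20.3 kcal/mol, misses the computed 20.1 kcal/mol by 0.2 kcal/mol: inside the margin.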